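I start with what is drawn: `C/[N:3]=[N+:8](\C)[N-:2]C(=O)C(F)(F)F.C=CC[CH:1]=[CH2:4]>>C=CC[C@H:1]1[N:2](C(=O)C(F)(F)F)[N:8](C)[N:3](C)[CH2:4]1`. N2 carries the trifluoroacetyl group and the formal negative charge. N8, the middle atom, carries a methyl group and the formal positive charge. N3 carries the other methyl group and is double-bonded to N8. On the other partner, C1 carries the allyl group, and C4 is a bare methylene end. The second carbon-carbon double bond of that partner stays as drawn in the product.

Two bonds form: N3-C4 and N2-C1. N3-N8 drops to a single bond, and so does C4-C1. The atoms C1, N2, N8, N3 and C4 close a ring of five. The transition state in the calculation is endo, with the allyl group as the reference.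

The step drawn here, read from left to right, is a 1,3-dipolar cycloaddition of an azimine to an alkene.

How high is this step? And which number do I call its barrier, when one saddle point can be quoted in several kinds of energy? I fix my ground now: barriers are counted from the separated molecules; unless something else is named they are given in electronic energy, in the gas phase, at ωB97M-V/def2-TZVP//B3LYP-D3(BJ)/def2-SVP. In the calculation the step carries an 11.9 kcal/mol barrier in electronic energy above the separated molecules at ωB97M-V/def2-TZVP//B3LYP-D3(BJ)/def2-SVP in the gas phase.

Now I walk through the other kinds of energy, one at a time. Zero-point energy comes in here. I write down a 13.2 kcal/mol barrier in electronic energy with zero-point energy above the separated molecules at ωB97M-V/def2-TZVP//B3LYP-D3(BJ)/def2-SVP in the gas phase. At the geometry level, going from electronic energy to electronic energy with zero-point energy at B3LYP-D3(BJ)/def2-SVP in the gas phase raises the barrier, counted from the separated molecules, by 1.4 kcal/mol.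

Next I note a 12.6 kcal/mol barrier in enthalpy above the separated molecules at ωB97M-V/def2-TZVP//B3LYP-D3(BJ)/def2-SVP in the gas phase. For the same move, going from electronic energy to enthalpy at B3LYP-D3(BJ)/def2-SVP in the gas phase moves the barrier, counted from the separated molecules, by 0.7 kcal/mol, which counts as about the same.

Then comes free energy. I take the harmonic treatment and get a 26.5 kcal/mol barrier in free energy (harmonic, 1 atm) above the separated molecules at ωB97M-V/def2-TZVP//B3LYP-D3(BJ)/def2-SVP in the gas phase. For the same move, going from electronic energy to free energy (harmonic, 1 atm) at B3LYP-D3(BJ)/def2-SVP in the gas phase raises the barrier, counted from the separated molecules, by 14.7 kcal/mol.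

The low modes are the next item. Their treatment gives a 27.1 kcal/mol barrier in free energy (low modes after Grimme, 1 atm) above the separated molecules at ωB97M-V/def2-TZVP//B3LYP-D3(BJ)/def2-SVP in the gas phase.

One choice remains. For a dissolved species, the standard state is the fixed reference concentration at which its free energy is counted. With that reference I reach a 24.6 kcal/mol barrier in free energy (harmonic, 1 M) above the separated molecules at ωB97M-V/def2-TZVP//B3LYP-D3(BJ)/def2-SVP in the gas phase. Applying it to the treated low modes, I reach a 25.2 kcal/mol barrier in free energy (low modes after Grimme, 1 M) above the separated molecules at ωB97M-V/def2-TZVP//B3LYP-D3(BJ)/def2-SVP in the gas phase.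

Where does the step lead? The ring is closed, and I turn to the two ends of the path. The calculation has a reaction energy in electronic energy between the minima at the two ends of the path at B3LYP-D3(BJ)/def2-SVP in the gas phase that comes to -36.8 kcal/mol. I finish with a reaction energy in electronic energy between the minima at the two ends of the path at ωB97M-V/def2-TZVP//B3LYP-D3(BJ)/def2-SVP in the gas phase that comes to -40.6 kcal/mol.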